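I start where the forecaster started. It saw the structures, the bonds that change, the level and the medium. It saw no number from the calculation. I lay out the same drawing: `C[N+:8](=[CH2:6])[N-:9]C(=O)C(F)(F)F.CC(=O)N[CH:7]=[CH2:4]>>CC(=O)N[C@@H:7]1[CH2:6][N:8](C)[N:9](C(=O)C(F)(F)F)[CH2:4]1`. The step drawn here, read from left to right, is a 1,3-dipolar cycloaddition of an azomethine imine to an alkene. Partner A is `[CH2:6]=[N+:8](C)[N-:9]C(=O)C(F)(F)F`, which bears C6, N8 and N9, and partner B is `[CH2:4]=[CH:7]NC(C)=O`, which bears C4 and C7.

I read the atoms one at a time. C6 is the methylene end of partner A, doubly bonded to N8. N8 carries a methyl group and the formal positive charge. N9 carries the formal negative charge and the trifluoroacetyl group. In partner B, C7 bears the acetamido group and C4 is the terminal methylene carbon. Two bonds form: C6-C7 and N9-C4. C6-N8 drops to a single bond, and C7-C4 drops to a single bond. The product is a five-membered ring with two nitrogens side by side. That much is plain from the drawing.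

Now the forecaster's reasoning. The forecaster reasoned that the acetamido nitrogen would still donate its lone pair to the alkene. That donation should leave C7 able to carry positive charge. The forecaster argued that the trifluoroacetyl group would pull electron density from N9 and make it a poor nucleophile. C6 should then be the electron-poor end of partner A. The forecaster expected C6 to reach toward C7 at first contact. The negative charge on N9 should spread onto the trifluoroacetyl carbonyl. The forecaster pictured both bonds forming in one transition state. C6-C7 should be fairly formed there, and N9-C4 should be barely begun. The forecaster expected the barrier to be set mainly by the deactivated nitrogen and the lost conjugation in partner B. The forecaster judged the transition state central overall because one bond would be fairly formed and the other barely begun.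

That is the forecast. Now the calculation, and I take the transition state first. The saddle point carries a single imaginary frequency of 374i cm-1. The path has a single stage.

I need the two distances, one at a time. The carbon-carbon contact comes up now. The optimised structure has C6-C7 at 2.17 Å at the transition state. The forecast of 2.12 Å for C6-C7 was 0.05 Å too short, which counts as a hit.

Next I take the nitrogen-carbon contact. The same structure has N9-C4 at 2.18 Å. The forecast of 2.60 Å for N9-C4 was 0.42 Å too long.

Geometry is settled, and I move to energies. Here the level is ωB97M-V/def2-TZVP//B3LYP-D3(BJ)/def2-SVP in the gas phase, energies are told in free energy (harmonic, 1 atm) and a barrier is measured from the complex of the two partners, save where something else is named. For the overall change I note a reaction energy that comes to -25.7 kcal/mol in free energy (harmonic, 1 atm) between the minima at the two ends of the path at ωB97M-V/def2-TZVP//B3LYP-D3(BJ)/def2-SVP in the gas phase.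

Now the climb. The calculation gives a barrier of 23.7 kcal/mol in free energy (harmonic, 1 atm) above the complex of the two partners at ωB97M-V/def2-TZVP//B3LYP-D3(BJ)/def2-SVP in the gas phase. The blind forecast of 21.0 kcal/mol for the barrier in free energy (harmonic, 1 atm) above the complex of the two partners at ωB97M-V/def2-TZVP//B3LYP-D3(BJ)/def2-SVP in the gas phase was 2.7 kcal/mol too low.

I also want the frontier orbitals of the two partners. The gap from the HOMO of partner B to the LUMO of partner A at B3LYP-D3(BJ)/def2-SVP, 3.9 eV, is smaller than the gap from the HOMO of partner A to the LUMO of partner B at B3LYP-D3(BJ)/def2-SVP, 6.5 eV.

One question remains: what does the transition state look like? I need bond orders for that. By bond order is meant the Wiberg bond order in the IAO basis, by charge the IAO charge, at B3LYP-D3(BJ)/def2-SVP. The two new bonds appear as C6-C7 with a bond order of 0.39 at the transition state and N9-C4 with a bond order of 0.33. The two old multiple bonds appear as C6-N8 with a bond order of 1.37 and C7-C4 with a bond order of 1.48.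

How far have the new bonds come? C6-C7 has made 40% of its change in bond order, and N9-C4 has made 34% of its change in bond order. On average the two forming bonds stand at 37% of their change in bond order. The blind forecast that the transition state would be central does not hold: this is an early transition state.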